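I begin with the drawn step: `O=c1n(cc(c(n1-c1ccc(F)cc1)=O)C(N(C[CH:1]=[CH2:6])c1[c:4]c(c(cc1F)Oc1cc(-c2cn(nc2)C)ncc1)F)=O)C(C)C>>c1n(C)ncc1-c1nccc(c1)Oc1c(F)[c:4]2c(c(F)c1)N(C(c1c(=O)n(c(=O)n(C(C)C)c1)-c1ccc(cc1)F)=O)C[C@H:1]2[CH2:6]`. C4 is an aryl ring carbon with an open valence. Its two ring neighbours carry a fluorine and the amide nitrogen. That nitrogen also carries an acyl group and the allyl group. C1 is the internal alkene carbon of the allyl group, and C6 is its terminal carbon. I commit to the bond changes. C1-C4 forms. C6-C1 drops to a single bond. In the product, C6 is a methylene end with the open valence.

As drawn, the step is an attack of an aryl radical on an allyl group that closes a five-membered ring.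

Now I retell the forecast. The forecaster reasoned that an aryl radical would be very reactive. It argued that the new sigma bond would outweigh the lost pi bond, so the transition state should be early, with a long forming bond. The forecaster thought the fluorine next to C4 would help slightly. The forecaster reasoned that the twisted amide would hold the allyl group out of the ring plane, and that the alkene would have to swing toward the radical orbital. It judged that this swing and the closing ring would lift the barrier above that of an unconstrained addition. It expected the tether to compress the forming bond slightly.

Now I go to the transition state. Here I find C1-C4 of length 2.36 Å at the transition state and C6-C1 measuring 1.34 Å at the saddle. On the forming bond, the guess of 2.30 Å for C1-C4 is 0.06 Å shorter than the calculated value. I set the other two pictures beside it. The reactant has C6-C1 measuring 1.32 Å at the path's start. The product has C6-C1 of length 1.48 Å at the end of the path, with a C1-C4 length of 1.53 Å at the end of the path.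

How high is the step? I need a convention for that: the scale is gas-phase electronic energy, from the starting minimum. The neural network potential OrbMol v2 provided both energies and geometries. I arrive at a barrier that comes to 1.1 kcal/mol. The blind forecast of 6.0 kcal/mol for the barrier lies 4.9 kcal/mol over the calculated value. Last comes a reaction energy of -33.4 kcal/mol from the first minimum to the last. A single starting conformer underlies the barrier. The potential was fitted to ωB97M-V with def2-TZVPD.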